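As someone who makes heterocycles, I start at the reactant end of the path, with every bond as drawn on the left of this scheme: `C[C:7]([C-:4](C#N)[N+:1](c1cccc(Cl)c1)=[CH2:8])=[O:5]>>C[C:7]1=[C:4](C#N)[N:1](c2cccc(Cl)c2)[CH2:8][O:5]1`. The step drawn here, read from left to right, is a ring closure of an acyl azomethine ylide to a 4-oxazoline.

On the left, the chain runs from the methylene end C8 through N1 and C4 to C7. N1 carries the chlorophenyl ring, a double bond to C8 and the formal positive charge. C4 carries the cyano group and the formal negative charge, and it is bonded to both N1 and C7. C7 is the carbonyl carbon of the acetyl group, with a methyl group on it and a double bond to O5. C8 has two hydrogens, and O5 has no bond to it yet.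

The right-hand structure holds a five-membered ring. Going round it, we meet O5, C7, C4, N1 and C8, and O5 is bonded to both C7 and C8. The cyano group stays on C4, the methyl group stays on C7 and the chlorophenyl ring stays on N1. The drawn product carries no formal charges.

C8-O5 is the one bond that forms. C4-C7 rises to a double bond. N1-C8 drops to a single bond. C7-O5 drops to a single bond. Those are the changes as drawn, and the numbers now come from the calculation.

The level is B3LYP-D3(BJ)/def2-SVP in the gas phase, the energies are given in electronic energy and a barrier is counted from the minimum at the reactant end of the path, unless something else is named. The bond orders are of Wiberg's kind, in the IAO basis and the charges are IAO charges.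

Look at C8 and O5: once 25% of the stretch of the path in which the bonds change lies behind, the electronic energy at B3LYP-D3(BJ)/def2-SVP in the gas phase has come to 5.2 kcal/mol above the minimum at the reactant end of the path; C8-O5 measures 2.30 Å (bond order 0.21).

Which point of the stretch marks the transition state? 44% of the stretch of the path in which the bonds change lies before the transition state.

How high is the barrier? The calculation gives a barrier that comes to 5.8 kcal/mol above the minimum at the reactant end of the path, in electronic energy at B3LYP-D3(BJ)/def2-SVP in the gas phase. Beside it stands a barrier that comes to 4.6 kcal/mol above the minimum at the reactant end of the path, in electronic energy at ωB97M-V/def2-TZVP//B3LYP-D3(BJ)/def2-SVP in the gas phase.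

How far has C8-O5 come at the transition state? At the transition state the forming bond stands at 29% of its change in bond order; under 40% counts as early and over 60% as late, so it is early; the per cent of the stretch measures something else, the place on the way.

By which point of the stretch has C8-O5 made half of its change? C8-O5 has made half of its change by 59% of the stretch of the path in which the bonds change. Along the path the bonds change in one stage.

Look at C8 and O5 again: once 98% of the stretch of the path in which the bonds change lies behind, the electronic energy at B3LYP-D3(BJ)/def2-SVP in the gas phase has come to 7.5 kcal/mol below the minimum at the reactant end of the path; C8-O5 measures 1.46 Å (bond order 0.89).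

The optimised structures at the two ends put the step at a reaction energy that comes to -9.4 kcal/mol between the minima at the two ends of the path, in electronic energy at B3LYP-D3(BJ)/def2-SVP in the gas phase.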